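In `COC(=O)[C:2]1=[C:3](c2ccc(Br)cc2)[C@H:7]2O[C@@H:9]1[CH:4]=[CH:8]2>>COC(=O)[C:2]#[C:3]c1ccc(Br)cc1.o1[cH:7][cH:8][cH:4][cH:9]1`, the bonds that have to be broken are C7-C3 and C9-C2. As drawn, from left to right, this step is a retro-Diels-Alder loss of an alkyne from a 7-oxanorbornadiene to a furan. The reactant is a bicycle of seven ring atoms: six carbons and one oxygen. A six-membered carbocycle runs through C2, C3, C7, C8, C4 and C9, and the oxygen links C7 to C9 as a one-atom bridge. This bridge divides the skeleton into two five-membered rings that share the oxygen, C7 and C9. One of these rings holds the C2-C3 double bond, the other the C8-C4 double bond. C2 carries a methyl ester group, joined through its carbonyl carbon, and C3 carries a phenyl ring with a bromine atom para to the point of attachment. C7 and C9 are the bridgehead carbons. Each bears one hydrogen and the ring oxygen, and each is joined to one carbon of each double bond: C7 to C3 and C8, C9 to C2 and C4. C4 and C8 each bear one hydrogen. The ester group and the bromophenyl ring stand on opposite ends of the C2-C3 double bond. With C7-C3 and C9-C2 broken, the substituted two-carbon unit leaves as the alkyne: C2-C3 rises to a triple bond, with the ester group on C2 and the bromophenyl ring on C3. The other five ring atoms make up the furan ring, in which C7-C8 and C4-C9 rise to double bonds and C8-C4 drops to a single bond. On geometries from B3LYP-D3(BJ)/def2-SVP throughout: electronic energies in the gas phase, with barriers from the reactant at its lowest located minimum. At B3LYP/def2-SVP this step's barrier is 34.8 kcal/mol, at B3LYP-D3(BJ)/def2-SVP 35.6 kcal/mol: a move by +0.8 kcal/mol. Of its class 153 steps are computed alike: for them that move has a median of -0.1 kcal/mol, and eight of ten lie between -0.5 kcal/mol and +0.7 kcal/mol: this step lies over the upper end of that span. The class's median move, -0.1 kcal/mol, is small: what counts on a next step of this class computed alike is the allowance: the barrier at B3LYP/def2-SVP with the median added came within 0.8 kcal/mol of the barrier at B3LYP-D3(BJ)/def2-SVP in eight of ten or more of these steps. This step's own sum, 34.7 kcal/mol, misses its barrier at B3LYP-D3(BJ)/def2-SVP by 0.9 kcal/mol: more than the allowance.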